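Bonds to make and break, by atom label, read off this drawing: `C[c:8]1[n:10][n:3][cH:5][n:1][n:11]1.CC(=O)[C:2]#[CH:4]>>CC(=O)[C:2]1=[CH:4][C@@H:5]2[N:3]=[N:10][C@@:8]1(C)[N:11]=[N:1]2`. The step drawn here, read from left to right, is a Diels-Alder reaction of an azine with an alkyne. Two bonds form, C8-C2 and C5-C4, and no pair of bonded atoms comes apart. The azine is a six-membered ring of four nitrogens and two carbons, its nitrogens in two adjacent pairs. In it C8 is bonded to N10 and N11, C5 is bonded to N3 and N1, N10 is bonded to N3, and N11 is bonded to N1. C8 carries a methyl group and C5 a hydrogen. The alkyne is a ketone: C2 carries an acetyl group and C4 a hydrogen, with C2-C4 as the triple bond. The new bonds pair the methyl-bearing carbon with the acetyl-bearing carbon, and the two hydrogen-bearing carbons with each other. On the product side C2-C4 is a double bond. C8-N10, C8-N11, N3-C5 and N1-C5 each drop to a single bond, while N10-N3 and N11-N1 each rise to a double bond. The product is one bicyclic molecule with C5 and C8 as its bridgeheads, and each of those three double bonds lies in a two-atom bridge between them. One set of geometries, optimised at B3LYP-D3(BJ)/def2-SVP, serves both levels; all energies are electronic energies in the gas phase; each reaction energy is taken between the separate, relaxed molecules of the two sides. This step's reaction energy is -40.6 kcal/mol at M06-2X/def2-TZVP and -42.4 kcal/mol at ωB97M-V/def2-TZVP, a shift of -1.8 kcal/mol. Among the 182 steps counted for this class, shifts run from -4.0 kcal/mol to -2.2 kcal/mol in eight cases of ten, with a median of -3.1 kcal/mol; among those counted, this step lies over that span. On a further step of the class, the estimate of the reaction energy at ωB97M-V/def2-TZVP is the value at M06-2X/def2-TZVP less 3.1 kcal/mol, give or take 0.9 kcal/mol (how far that span reaches from its median); such a margin covers the move from one level to the other and says nothing of the error left at the second. This step by the rule: -40.6 kcal/mol less 3.1 kcal/mol comes to -43.7 kcal/mol; the value computed at ωB97M-V/def2-TZVP is -42.4 kcal/mol; the difference, 1.3 kcal/mol, is outside the margin; the rule aside, 1.8 kcal/mol separates the value at M06-2X/def2-TZVP from the value at ωB97M-V/def2-TZVP.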